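A: The forecaster thought of the charges on seeing `CC(C)(C)c1ccc2[nH]c([C@H]3C[C@@H](O)C[N@@H+:9]3[C@:7](C)(Oc3ccccc3)[O-:11])nc2c1.c1ccc[c:4](=[O:1])[nH:2]1>>c1(ccccc1)O[C@@:7]([OH:11])(C)[N:9]1C[C@H](O)C[C@@H]1c1[nH]c2ccc(C(C)(C)C)cc2n1.c1cc[c:4]([n:2]c1)[OH:1]`.

B: Which charges, and on which atoms?

A: The step is a proton relay through 2-pyridone that turns a zwitterionic tetrahedral adduct into the neutral one.

B: Read the structures for me.

A: In the substrate, N9 and O11 are both bonded to C7. N9 bears H9 and the positive charge, and O11 bears the negative charge. In the pyridone, H2 sits on N2, and O1 is double-bonded to C4. Two bonds form, O11-H2 and H9-O1. Two bonds break, N9-H9 and N2-H2.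

B: What did the forecaster make of the charges?

A: The forecaster reasoned that nothing would stabilise them in the reactant. It judged the negative oxygen to be very basic and the ammonium nitrogen to be a strong acid. It expected the collapse of the charges to give a strong driving force.

B: And what of the barrier?

A: The forecaster reasoned that the donor-acceptor distances should be short. It expected the barrier to pay mainly for compressing the contacts and for moving heavy atoms slightly.

B: Did it commit to a look for the transition state?

A: The forecaster judged O11 to be the strongest driving partner. It expected N2-H2 to be stretched, since contact in the reactant should have pre-stretched that bond. It expected H9 to remain mainly on N9 and H9-O1 to be long. It thought that the negative charge growing on the pyridone should help to shorten that forming bond.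

B: Now the calculation. On what footing do its energies stand?

A: Gas-phase electronic energy is meant, counted from the starting minimum, where nothing else is named; at the start of the path the molecules lie together as one complex. Both geometries and energies are those of a neural network potential, OrbMol v2.

B: How high is the step?

A: The calculation finds a barrier of 5.1 kcal/mol. The blind forecast of 2.5 kcal/mol for the barrier ended up 2.6 kcal/mol too low. A single starting conformer lies behind the barrier.

B: And how do the two sides of the step compare?

A: Here the computed value is a reaction energy that comes to -4.4 kcal/mol between the two end minima, where the products remain together as one complex.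

B: Turn to the bonds to hydrogen. What do the two sides show?

A: The reactants have an N2-H2 separation of 1.04 Å at the path's start and an N9-H9 distance of 1.05 Å at the path's reactant end. The products have O11-H2 at 0.99 Å in the path's last minimum and an H9-O1 distance of 0.99 Å at the path's product end.

B: And the saddle point, taking the bonds at O11 and N9?

A: The computed structure shows an O11-H2 distance of 1.16 Å at the saddle point and an N9-H9 distance of 1.11 Å at the transition state. Wiberg bond orders stem from GFN2-xTB. The same structure carries an O11-H2 bond order of 0.51 at the transition state and an N9-H9 bond order of 0.67.

B: What of the two heavy-atom bonds, C7-O11 and O1-C4?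

A: For these the calculation yields a C7-O11 bond order of 1.11 and an O1-C4 bond order of 1.34.

B: Then N2-H2.

A: The saddle point shows an N2-H2 bond order of 0.36 and an N2-H2 distance of 1.35 Å at the saddle point. The guess of 1.30 Å for N2-H2 lay 0.05 Å too short.

B: And H9-O1?

A: That bond stands at an H9-O1 bond order of 0.22 and an H9-O1 distance of 1.44 Å at the transition state. The forecast of 1.45 Å for H9-O1 came out 0.01 Å too long. The potential mimics ωB97M-V with def2-TZVPD. To agree with DFT on like steps, the energy of the saddle point was lowered by three tenths of a kcal/mol.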